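The question is how high the barrier of `C[C:3]([CH:2]=[CH2:1])=[CH2:9].FC[CH:6]=[O:5]>>C[C:3]1=[CH:2][CH2:1][O:5][C@H:6](CF)[CH2:9]1` is, and how that number depends on the kind of energy and the starting point of the count.

In the diene `[CH2:1]=[CH:2][C:3](=[CH2:9])C` a methyl group sits on C3, which is bonded to C2 and C9. In the aldehyde `[O:5]=[CH:6]CF` a fluoromethyl group sits on the carbonyl carbon C6. The new bonds C9-C6 and C1-O5 form. C6-O5, C9-C3 and C2-C1 each drop to a single bond, and C3-C2 rises to a double bond. The transition state is exo, and its reacting atoms form a ring of six atoms. As drawn, from left to right, this step is a hetero-Diels-Alder reaction of a diene with a heterodienophile.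

From the structures, the methyl group on C3 would push electron density toward C9, and that terminus meeting the carbonyl carbon should lower the barrier. The fluoromethyl group on C6 should make the carbonyl a somewhat better dienophile. The forecaster expected a barrier above that of an all-carbon case, and it reasoned that a strong carbon-oxygen pi bond and a smaller gain on ring closure would raise it. The forecaster reasoned that two pi bonds would give way to two sigma bonds. It thought that a carbon-oxygen single bond replacing a strong carbonyl double bond would mute the exothermicity against a carbocyclic case, and it expected a clearly downhill reaction all the same.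

For the numbers that follow, unless something else is named, barriers are counted from the separated molecules and given in electronic energy, in the gas phase, at ωB97M-V/def2-TZVP//B3LYP-D3(BJ)/def2-SVP. The calculation finds a barrier that comes to 23.1 kcal/mol above the separated molecules, in electronic energy at ωB97M-V/def2-TZVP//B3LYP-D3(BJ)/def2-SVP in the gas phase. As to the height, the blind forecast of 26.0 kcal/mol for the barrier in electronic energy above the separated molecules at ωB97M-V/def2-TZVP//B3LYP-D3(BJ)/def2-SVP in the gas phase was 2.9 kcal/mol too high.

The next kind of energy yields a barrier that comes to 25.1 kcal/mol above the separated molecules, in electronic energy with zero-point energy at ωB97M-V/def2-TZVP//B3LYP-D3(BJ)/def2-SVP in the gas phase. The quantity after that is the heat that must be taken up at constant pressure to carry the reactants to the transition state. This quantity comes out as a barrier that comes to 24.2 kcal/mol above the separated molecules, in enthalpy at ωB97M-V/def2-TZVP//B3LYP-D3(BJ)/def2-SVP in the gas phase. Passing to free energy brings a barrier that comes to 37.4 kcal/mol above the separated molecules, in free energy (harmonic, 1 atm) at ωB97M-V/def2-TZVP//B3LYP-D3(BJ)/def2-SVP in the gas phase. Treating the low modes differently brings a barrier that comes to 38.0 kcal/mol above the separated molecules, in free energy (low modes after Grimme, 1 atm) at ωB97M-V/def2-TZVP//B3LYP-D3(BJ)/def2-SVP in the gas phase. A change of standard state gives a barrier that comes to 35.5 kcal/mol above the separated molecules, in free energy (harmonic, 1 M) at ωB97M-V/def2-TZVP//B3LYP-D3(BJ)/def2-SVP in the gas phase. With both changes in place there remains a barrier that comes to 36.1 kcal/mol above the separated molecules, in free energy (low modes after Grimme, 1 M) at ωB97M-V/def2-TZVP//B3LYP-D3(BJ)/def2-SVP in the gas phase.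

The count can also start elsewhere, at the minimum where the two partners lie in contact. From there the path shows a barrier that comes to 25.1 kcal/mol above the complex of the two partners, in electronic energy at ωB97M-V/def2-TZVP//B3LYP-D3(BJ)/def2-SVP in the gas phase. Enthalpy from that zero gives a barrier that comes to 24.9 kcal/mol above the complex of the two partners, in enthalpy at ωB97M-V/def2-TZVP//B3LYP-D3(BJ)/def2-SVP in the gas phase. Free energy from that zero gives a barrier that comes to 28.5 kcal/mol above the complex of the two partners, in free energy (harmonic, 1 M) at ωB97M-V/def2-TZVP//B3LYP-D3(BJ)/def2-SVP in the gas phase.

The step leads to `CC1=CCO[C@H](CF)C1`. The path ends with a reaction energy of -28.5 kcal/mol between the minima at the two ends of the path, in electronic energy at ωB97M-V/def2-TZVP//B3LYP-D3(BJ)/def2-SVP in the gas phase. The geometry method gives a reaction energy of -27.4 kcal/mol between the minima at the two ends of the path, in electronic energy at B3LYP-D3(BJ)/def2-SVP in the gas phase. The free molecules show a reaction energy of -30.6 kcal/mol between the separate, relaxed molecules of the two sides, in electronic energy at ωB97M-V/def2-TZVP//B3LYP-D3(BJ)/def2-SVP in the gas phase. The blind forecast of -17.0 kcal/mol for the reaction energy in electronic energy between the separate, relaxed molecules of the two sides at ωB97M-V/def2-TZVP//B3LYP-D3(BJ)/def2-SVP in the gas phase was 13.6 kcal/mol too high.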